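`CC(C)(C)[N+:1]([B-:8](Cl)(Cl)[CH2:5][CH:2]=[CH2:4])=[CH2:3]>>CC(C)(C)[N:1]([B:8](Cl)Cl)[CH2:3][CH2:4][CH:2]=[CH2:5]`

`COC[N+:1]([B-:8](Cl)(Cl)[CH2:5][CH:2]=[CH2:4])=[CH2:3]>>COC[N:1]([B:8](Cl)Cl)[CH2:3][CH2:4][CH:2]=[CH2:5]`

The pair shown is made of two reactions of a single class: each time, from left to right as drawn, a transfer of the allyl group from boron to the imine carbon within the adduct of an allylborane with an imine, over a ring of six, giving an aminoborane.

The single change between the two structures is the group on N1: the tert-butyl member has a tert-butyl group there, the methoxymethyl member a methoxymethyl group. On both sides of each reaction this group stands directly on N1, an atom whose bonds change. The carbon that joins it to N1 lies two bonds from C3 and two bonds from B8. In the methoxymethyl member, that carbon bears a methoxy oxygen; in the tert-butyl member, it bears three methyl groups.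

On the left-hand side of each reaction stands the adduct. N1 has a formal positive charge and a double bond to the methylene carbon C3, while B8 has a formal negative charge and holds the allyl group through C5. The allyl group has its double bond between C2 and C4.

On the right-hand side stands the aminoborane, with no formal charge on N1 or B8. N1 now bears a four-carbon chain, in the sequence C3, C4, C2, C5.

In both reactions, C4-C3 forms and C5-B8 breaks. N1-C3 drops to a single bond, C4-C2 drops to a single bond, and C2-C5 rises to a double bond.

The reaction energies compared are electronic ones, for the gas phase; lower means further towards the negative; at 1.0 kcal/mol or less apart, two reaction energies are too close to call; at neither level is a structure relaxed again: reactants and products stand as optimised at B3LYP-D3(BJ)/def2-SVP; for both members the reaction energy is taken between the reactant and the product, each at its lowest located minimum, right-hand side less left-hand side.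

The tert-butyl member's reaction energy at B3LYP-D3(BJ)/def2-SVP amounts to -17.8 kcal/mol, the methoxymethyl member's to -22.9 kcal/mol: a difference of 5.1 kcal/mol, and the methoxymethyl member lies lower.

At B3LYP-D3(BJ)/def2-TZVP the tert-butyl member shows a reaction energy of -16.3 kcal/mol, the methoxymethyl member one of -21.7 kcal/mol: the methoxymethyl member is lower in reaction energy by 5.4 kcal/mol.

The methoxymethyl member's reaction energy less the tert-butyl member's equals the energy of an exchange on paper, in which the methoxymethyl member's reaction runs forwards and the tert-butyl member's backwards.

Putting B3LYP-D3(BJ)/def2-TZVP in place of B3LYP-D3(BJ)/def2-SVP shifts the tert-butyl member's reaction energy by +1.5 kcal/mol and the methoxymethyl member's by +1.2 kcal/mol: the difference goes from -5.1 kcal/mol to -5.4 kcal/mol, a change of 0.3 kcal/mol.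

For this class the count runs over 182 pairs, which draw on 134 reactions: this change of level shifts a reaction energy by 0.9 kcal/mol and the difference within a pair by 0.4 kcal/mol, median sizes; in eight pairs out of ten the difference changes by at most 0.8 kcal/mol; for the 102 pairs that can be ranked at B3LYP-D3(BJ)/def2-SVP, the ranking at B3LYP-D3(BJ)/def2-TZVP is the same in 90, reversed in none and too close to call in 12; this pair was itself counted for the class.

In the case of one more pair from this class, the difference at B3LYP-D3(BJ)/def2-SVP is kept as the estimate at B3LYP-D3(BJ)/def2-TZVP, with 0.8 kcal/mol either way covering eight cases out of ten; in 90 of the 102 ranked pairs the lower member stays the same; for a single reaction energy the median shift is 0.9 kcal/mol: at least twice a difference's 0.4 kcal/mol; the accuracy of either level is not what these counts test.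

Carried over unchanged, this pair's difference would be off by 0.3 kcal/mol, within the 0.8 kcal/mol allowed; and the methoxymethyl member keeps the lower reaction energy from B3LYP-D3(BJ)/def2-SVP to B3LYP-D3(BJ)/def2-TZVP.

How often such an estimate holds was counted on some computed cases of the class; for further cases it may hold less often.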